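The forecaster had before it two drawn molecules, the list of bonds that change, and the name of the method. It had no geometry, no energy and no orbital of either molecule. As drawn, partner A is `[CH2:1]=[N+:6](C)[N-:8]C(=O)OC`, which bears C1, N6 and N8, and partner B is `C[C:7]#[C:3]CO`, which bears C3 and C7. In partner A the positively charged N6 stands between the methylene carbon C1 and the negatively charged N8, and N8 carries the ester group. In partner B the triple bond joins C3, which bears the hydroxymethyl group, to C7, which bears a methyl group. C1-C3 forms and N8-C7 forms, so a five-membered ring closes in the product `COC(=O)N1C(C)=C(CO)CN1C`.

From these structures the forecaster reasoned that both new bonds would be made in a single event across the triple bond. It thought that C1 would act as the electrophilic end of partner A and N8 as the nucleophilic end. The forecaster argued that the ester group would spread the negative charge of N8 into the carbonyl group and so damp it. The alkyne was expected to offer no strong polarisation of its own. The forecaster concluded that the carbon-carbon contact would be the tighter of the two at the saddle point, and that the nitrogen-carbon contact would be the wider. For the barrier, the forecaster reasoned that an alkyne would react less readily than an alkene toward such a partner. It thought that the ester group would stabilise partner A. A cost for lost freedom of motion was expected to remain even when counting starts from the complex. The forecaster judged that the release of energy would keep the transition state from lying late, and it pictured a central one.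

The geometry of the saddle point comes before any energy. For the carbon-carbon contact the optimised structure has C1-C3 measuring 2.21 Å at the transition state, against C1-C3 measuring 1.51 Å at the product end of the path. The blind forecast of 2.20 Å for C1-C3 at the transition state is 0.01 Å shorter than the calculated value and counts as a hit. The contact at nitrogen appears as N8-C7 measuring 2.45 Å, and the closed ring has N8-C7 measuring 1.42 Å at the product end of the path. On this second distance, the blind forecast of 2.38 Å for N8-C7 at the transition state is 0.07 Å shorter than the calculated value and counts as a hit.

Distances alone leave open how much bonding is present, and for that question a convention is needed: the bond orders are of Wiberg's kind, in the IAO basis and the charges are IAO charges, at B3LYP-D3(BJ)/def2-SVP. By this count, C1-C3 has covered 30% of the way to its product bond order at the transition state, and N8-C7 has covered 18% of the way to its product bond order. The bonds already present in the partners can be asked about in the same way: the analysis returns a bond order of 1.42 for C1-N6 and a bond order of 2.47 for C3-C7. Over both new contacts, the two forming bonds have made 24% of their change in bond order on average. As to where the saddle point lies along the path, the blind forecast that the transition state would be central does not hold: this is an early transition state.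

What each partner pays to reach that geometry is the next question, and it calls for the convention of the energies: barriers are counted from the complex of the two partners; unless something else is named they are given in free energy (low modes after Grimme, 1 atm), in the gas phase, at ωB97M-V/def2-TZVP//B3LYP-D3(BJ)/def2-SVP. Bending partner A into its shape at the saddle point costs an electronic distortion energy of partner A of 13.3 kcal/mol at B3LYP-D3(BJ)/def2-SVP in the gas phase. For the alkyne the same analysis yields an electronic distortion energy of partner B of 8.9 kcal/mol at B3LYP-D3(BJ)/def2-SVP in the gas phase. Against these two costs stands an electronic interaction energy of -19.4 kcal/mol between the two distorted partners at the transition state at B3LYP-D3(BJ)/def2-SVP in the gas phase. The frontier orbitals of the partners can be set beside this, and there the gap from the HOMO of partner A to the LUMO of partner B at B3LYP-D3(BJ)/def2-SVP, 6.8 eV, is larger than the gap from the HOMO of partner B to the LUMO of partner A at B3LYP-D3(BJ)/def2-SVP, 5.4 eV. Neither partner ends up charged at the saddle point, the analysis assigning a net charge of 0.00 e on partner A at the transition state.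

The far end of the path is reached with a reaction energy of -55.7 kcal/mol in free energy (low modes after Grimme, 1 atm) between the minima at the two ends of the path at ωB97M-V/def2-TZVP//B3LYP-D3(BJ)/def2-SVP in the gas phase. There remains the height of the climb itself, for which the calculation finds a 13.2 kcal/mol barrier in free energy (low modes after Grimme, 1 atm) above the complex of the two partners at ωB97M-V/def2-TZVP//B3LYP-D3(BJ)/def2-SVP in the gas phase. The blind forecast of 24.0 kcal/mol for the barrier in free energy (low modes after Grimme, 1 atm) above the complex of the two partners at ωB97M-V/def2-TZVP//B3LYP-D3(BJ)/def2-SVP in the gas phase lies 10.8 kcal/mol over the calculated value.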